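`COC(=O)[CH:1]=[N+:3]=[N-:5].N#CC[N:6]=[CH2:7]`

Which bonds have to be made and which broken between C1, N5, N6 and C7 in `COC(=O)[CH:1]=[N+:3]=[N-:5].N#CC[N:6]=[CH2:7]>>COC(=O)[C@@H:1]1[N:3]=[N:5][N:6](CC#N)[CH2:7]1`? The step drawn here, read from left to right, is a 1,3-dipolar cycloaddition of a diazo compound to an imine.

Two bonds form, C1-C7 and N5-N6. None breaks outright: C1-N3 drops to a single bond, and C7-N6 drops to a single bond.

What does each molecule bring to those bonds? In the diazo compound `COC(=O)[CH:1]=[N+:3]=[N-:5]`, C1 carries one hydrogen and the methyl ester group. N3, bonded to C1, holds the formal positive charge, and the terminal N5 holds the formal negative charge. The imine `[CH2:7]=[N:6]CC#N` has a methylene end, C7, doubly bonded to N6, and N6 carries the cyanomethyl group.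

What is new in the product `COC(=O)[C@H:1]1[CH2:7][N:6](CC#N)[N:5]=[N:3]1`? A five-membered ring of C1, N3, N5, N6 and C7 has closed, with a double bond between N3 and N5 and no formal charges. C1, still bearing its hydrogen and the ester group, is a stereocentre as drawn. N6 now has three single bonds, to N5, to C7 and to the cyanomethyl group, and C7 is a ring methylene.

Barriers from the separated molecules, in electronic energy, in the gas phase, on geometries optimised at B3LYP-D3(BJ)/def2-SVP. -2.1 kcal/mol: by so much this step's barrier moves from M06-2X/def2-TZVP, 20.1 kcal/mol, to ωB97M-V/def2-TZVP, 18.0 kcal/mol. The moves of 68 steps computed alike in its class have the median -1.8 kcal/mol; eight of ten are found in the span from -2.4 kcal/mol to -0.9 kcal/mol: this step lies inside that span. For a next step of this class computed alike, add the class's median to its barrier at M06-2X/def2-TZVP and allow 0.9 kcal/mol either way for the barrier at ωB97M-V/def2-TZVP: eight of ten or more of the steps counted came within the allowance. By themselves this step's two barriers differ by 2.1 kcal/mol; the sum comes to 18.3 kcal/mol with the median, 0.3 kcal/mol away: within the allowance. This step belongs to the 68 steps counted.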